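`CC(C)O[c:1]1[n:6][n:4][cH:2][n:11][n:5]1.C[C:10]#[CH:3]>>CC(C)O[C@@:1]12[N:6]=[N:4][C@@H:2]([N:11]=[N:5]1)[C:10](C)=[CH:3]2`

`Br[c:1]1[n:6][n:4][cH:2][n:11][n:5]1.C[C:10]#[CH:3]>>C[C:10]1=[CH:3][C@:1]2(Br)[N:6]=[N:4][C@H:2]1[N:11]=[N:5]2`

Each of the two reactions drawn here, read from left to right, is a Diels-Alder reaction of an azine with an alkyne.

In the isopropoxy member and the bromo member alike, the alkyne is propyne, with hydrogen on its terminal carbon C3 and the methyl group on C10. The azine in each is a six-membered ring of two carbons and four nitrogens, running C1, N6, N4, C2, N11, N5, with hydrogen on C2. The same two bonds form in both: C1-C3 and C2-C10. No bond breaks as drawn. Within the ring, C1-N5, C1-N6, N11-C2 and N4-C2 each drop to a single bond, while N5-N11 and N6-N4 each rise to a double bond. C3-C10, a triple bond in propyne, is a double bond in the products. The one group that differs stands on C1: an isopropoxy group, joined through its oxygen, in the isopropoxy member, and a bromine atom in the bromo member. It therefore sits directly on a reacting atom, one that gains a bond. Each product is bicyclic, with C1 and C2 as bridgeheads linked by three two-atom bridges: N6-N4, N5-N11 and C3-C10. The varied group remains on C1, beside the hydrogen-bearing C3, and the methyl group stands on C10, beside C2.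

No lower barrier is named where the two lie within 1.0 kcal/mol; the energies in both media rest on the geometries optimised in the gas phase; a barrier means, for both members, the height above the separated molecules; all barriers here are electronic energies from one level, B3LYP-D3(BJ)/def2-SVP. In the gas phase, the isopropoxy member has a barrier of 16.4 kcal/mol and the bromo member one of 13.5 kcal/mol, a gap of 2.9 kcal/mol with the bromo member as the lower. In a conductor-like polarizable continuum model of acetonitrile one finds a barrier of 16.7 kcal/mol for the isopropoxy member and of 13.8 kcal/mol for the bromo member; the bromo member's is the lower by 2.9 kcal/mol. Set against the gas phase, the conductor-like model of acetonitrile moves the isopropoxy member's barrier by +0.3 kcal/mol and the bromo member's by +0.3 kcal/mol: taken as the bromo member's barrier less the isopropoxy member's, the gap is -2.9 kcal/mol before the change and after, the same to the tenth. With 50 pairs of 50 reactions of this class counted, a single barrier moves by a median of 0.4 kcal/mol, the gap of a pair by a median of 0.6 kcal/mol, signs left aside; eight of ten gaps stay within 1.1 kcal/mol; the order that is called in the gas phase, in 22 pairs, stands in the conductor-like model of acetonitrile in 14, is turned round in 1 and is too close to call in 7; this pair is among those counted. Where a further pair of the class comes in, the estimate of the gap in the conductor-like model of acetonitrile is the gap in the gas phase, to within 1.1 kcal/mol in eight cases of ten; a single barrier moves no further here than a gap: 0.4 kcal/mol in the median against 0.6 kcal/mol; what is counted is what the change of medium does to a pair's gap, not the error of the continuum model. Here the gap moves by 0.0 kcal/mol, which is within the allowance of 1.1 kcal/mol; the order of the two holds, with the bromo member the lower in the gas phase as in the conductor-like model of acetonitrile.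

How often such an estimate holds was counted on some computed cases of the class; for further cases it may hold less often.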